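In `FC(F)(F)[C:6]#[N+:7][O-:4].O=C1C=C(Br)C(=O)[CH:9]=[CH:5]1>>O=C1C=C(Br)C(=O)[C@H:9]2[C:6](C(F)(F)F)=[N:7][O:4][C@@H:5]12` two bonds have to be made, C6-C9 and O4-C5, and none has to be broken outright. The step drawn here, read from left to right, is a 1,3-dipolar cycloaddition of a nitrile oxide to an alkene.

The nitrile oxide `[O-:4][N+:7]#[C:6]C(F)(F)F` is drawn as a chain of C6, N7 and O4. C6 carries a trifluoromethyl group and a triple bond to N7, N7 bears a formal positive charge, and O4, at the end of the chain, bears a formal negative charge. The alkene partner `O=C1[CH:5]=[CH:9]C(=O)C(Br)=C1` is a quinone: a ring of six carbons with two carbonyl groups opposite one another and two carbon-carbon double bonds. One of these double bonds carries a bromine atom. The other is C5-C9, and each of its carbons bears one hydrogen and is joined to a carbonyl carbon. The carbonyl group on C9 stands next to the carbon with the bromine, whereas the carbonyl group on C5 stands next to a carbon with a hydrogen. As drawn, the carbon end of the nitrile oxide, C6, bonds to C9, and its oxygen end, O4, bonds to C5. C5-C9 drops to a single bond, and C6-N7, triple in the reactant, is a double bond in the product.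

What is new in `O=C1C(Br)=CC(=O)[C@@H:5]2[O:4][N:7]=[C:6](C(F)(F)F)[C@H:9]12` is a five-membered ring of O4, N7, C6, C9 and C5, fused to the six-membered ring along C5-C9. C6 now bears the trifluoromethyl group in that ring, C5 bears O4 and its hydrogen, C9 bears C6 and its hydrogen, and both C5 and C9 are drawn as stereocentres. The formal charges are gone, and the bromine-bearing double bond and both carbonyl groups stand as they do in the quinone.

Geometries from B3LYP-D3(BJ)/def2-SVP; on them electronic energies in the gas phase, barriers from the separated molecules. 13.6 kcal/mol at M06-2X/def2-TZVP, 10.4 kcal/mol at ωB97M-V/def2-TZVP: this step's barrier moves by -3.2 kcal/mol between the two. Among the 1,453 steps of its class computed alike the median move is -3.1 kcal/mol; between -3.7 kcal/mol and -2.2 kcal/mol lie eight of ten: this step lies inside that span. The barrier at M06-2X/def2-TZVP with the class's median added came within 0.9 kcal/mol of the barrier at ωB97M-V/def2-TZVP in eight of ten or more of these steps: allow for as much on a next step of the class. Held against this step: the sum, 10.5 kcal/mol, lies 0.1 kcal/mol from the barrier at ωB97M-V/def2-TZVP, 10.4 kcal/mol: inside the allowance.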